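`C=CC[N:1]=[N+:2]=[N-:7].FC(F)[C:3]#[CH:6]`

Two azides meet one alkyne, `C#CC(F)F`, and they differ only in the group on N1. The reaction of the allyl member is drawn as `C=CC[N:1]=[N+:2]=[N-:7].FC(F)[C:3]#[CH:6]>>C=CC[n:1]1[n:2][n:7][cH:6][c:3]1C(F)F`. In that azide, `C=CC[N:1]=[N+:2]=[N-:7]`, N1 carries the allyl group, with a methylene carbon between N1 and the carbon-carbon double bond. In the other azide, `CS(=O)(=O)[N:1]=[N+:2]=[N-:7]`, the sulfur of the methylsulfonyl group is bonded directly to N1. The change therefore sits on an atom that gains a bond. The alkyne carries its difluoromethyl group on C3, and its terminal carbon C6 bears the hydrogen. The two bonds that form are N1-C3 and N7-C6. Each product, `C=CCn1nncc1C(F)F` and `CS(=O)(=O)n1nncc1C(F)F`, is drawn with a five-membered ring. In both, the varied group and the difluoromethyl group stand on neighbouring ring atoms.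

The forecaster pictured the allyl group as a plain alkyl substituent with no strong pull on the azide. It reasoned that the three nitrogens of that azide would have to bend considerably before engaging the alkyne. The methylsulfonyl group was thought to drain density from the azide and to make it softer to distort. The forecaster expected that group to stabilize the partial negative charge on the nitrogen end. It reasoned that the orbital match with this alkyne would be less than ideal. The forecaster judged that this would shrink the advantage without reversing it. The forecaster concluded that the methylsulfonyl member would have the lower barrier by a stated gap.

The level is ωB97M-V/def2-TZVP//B3LYP-D3(BJ)/def2-SVP in the gas phase, the energies are given in electronic energy and a barrier is counted from the separated molecules, unless something else is named. On the sign of the difference, the blind forecast that the methylsulfonyl member would have the lower barrier does not hold: the barrier in electronic energy above the separated molecules at ωB97M-V/def2-TZVP//B3LYP-D3(BJ)/def2-SVP in the gas phase for the allyl member, 16.2 kcal/mol, is lower than that for the methylsulfonyl member, 17.5 kcal/mol. The blind forecast of 2.0 kcal/mol for the gap by which the methylsulfonyl member would lie below the other, both barriers taken in electronic energy above the separated molecules at ωB97M-V/def2-TZVP//B3LYP-D3(BJ)/def2-SVP in the gas phase, came out 3.3 kcal/mol too large. The barrier in electronic energy above the separated molecules at ωB97M-V/def2-TZVP//B3LYP-D3(BJ)/def2-SVP in the gas phase of the allyl member lies 1.3 kcal/mol below that of the methylsulfonyl member.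

The transition states come next. The transition state is early in both members. Bond orders are Wiberg bond orders in the IAO basis, at B3LYP-D3(BJ)/def2-SVP. The group was changed on N1, and the question there is how N1-C3 stands beside its partner N7-C6. At the transition state of the allyl member, N7-C6 and N1-C3 are about equally far along, and at the transition state of the methylsulfonyl member, N7-C6 and N1-C3 are about equally far along. Across the pair, the two members are about the same in the mean share of their change in bond order that the two forming bonds have made, the share of its change in bond order that N1-C3 has made and the share of its change in bond order that N7-C6 has made, all at the transition state. For the evenness of the two forming bonds, the calculation assigns a synchronicity of 0.99 at the transition state of the allyl member and a synchronicity of 0.94 at the transition state of the methylsulfonyl member.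

At the far end of the step stand the two products. There, the reaction energy in electronic energy between the separate, relaxed molecules of the two sides at ωB97M-V/def2-TZVP//B3LYP-D3(BJ)/def2-SVP in the gas phase for the methylsulfonyl member, -67.4 kcal/mol, is higher than that for the allyl member, -78.2 kcal/mol. Returning to the barriers, the barrier in electronic energy above the separated molecules at B3LYP-D3(BJ)/def2-SVP in the gas phase for the methylsulfonyl member, 9.6 kcal/mol, and that for the allyl member, 9.6 kcal/mol, are about the same.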